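How high is the barrier for this step, and how far does that number depend on the level of theory?

Start with the drawing: `C[Si](C)(C)[N:7]=[N+:3]=[N-:2].FC(F)(F)OC[C:1]#[CH:9]>>C[Si](C)(C)[n:7]1[n:3][n:2][c:1](COC(F)(F)F)[cH:9]1`. On the azide, N7 carries the trimethylsilyl group, N2 is the end of the nitrogen chain, and N3 stands between them. On the alkyne, C9 is the terminal carbon with its hydrogen, and C1 carries the methylene group that leads through oxygen to the trifluoromethyl group. Two bonds form, N7-C9 and N2-C1. They close a ring of five atoms in the product: N7, N3, N2, C1 and C9, with the trimethylsilyl group on N7 and the side chain on C1. As drawn, from left to right, this step is a 1,3-dipolar cycloaddition of an azide to an alkyne.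

Now to your question, which really comes in parts. How high does the saddle point lie above the two separated molecules? What reaction energy comes with it? And how far does the barrier shift from one level to another?

The saddle point and the minima on both sides were optimised at B3LYP-D3(BJ)/def2-SVP, and every other level here is a single point on those structures. Here the level is B3LYP-D3(BJ)/def2-SVP in the gas phase, energies are told in electronic energy and a barrier is measured from the separated molecules, save where something else is named. For this starting level, the calculation gives a barrier of 13.6 kcal/mol at B3LYP-D3(BJ)/def2-SVP in the gas phase, in electronic energy, above the separated molecules. The step comes with a reaction energy of -70.5 kcal/mol at B3LYP-D3(BJ)/def2-SVP in the gas phase, in electronic energy, between the separate, relaxed molecules of the two sides.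

Take the basis set next, and leave the rest of the level as it was. The single point on the other basis set yields a barrier of 12.6 kcal/mol at B3LYP-D3(BJ)/6-31G(d)//B3LYP-D3(BJ)/def2-SVP in the gas phase, in electronic energy, above the separated molecules. Set against B3LYP-D3(BJ)/def2-SVP, B3LYP-D3(BJ)/6-31G(d)//B3LYP-D3(BJ)/def2-SVP moves the barrier, counted from the separated molecules, by 1.0 kcal/mol: the two values count as about the same; both barriers are in electronic energy in the gas phase. For the whole step, this single point has a reaction energy of -71.9 kcal/mol at B3LYP-D3(BJ)/6-31G(d)//B3LYP-D3(BJ)/def2-SVP in the gas phase, in electronic energy, between the separate, relaxed molecules of the two sides.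

Now keep that basis set and leave out the dispersion term. The computed value becomes a barrier of 18.4 kcal/mol at B3LYP/6-31G(d)//B3LYP-D3(BJ)/def2-SVP in the gas phase, in electronic energy, above the separated molecules. Set against B3LYP-D3(BJ)/def2-SVP, B3LYP/6-31G(d)//B3LYP-D3(BJ)/def2-SVP raises the barrier, counted from the separated molecules, by 4.8 kcal/mol; both barriers are in electronic energy in the gas phase. The two sides of the reaction are then separated by a reaction energy of -65.5 kcal/mol at B3LYP/6-31G(d)//B3LYP-D3(BJ)/def2-SVP in the gas phase, in electronic energy, between the separate, relaxed molecules of the two sides.

The remaining level brings a different functional and a different basis set. On the same structures, it delivers a barrier of 16.4 kcal/mol at PBE0-D3(BJ)/def2-TZVP//B3LYP-D3(BJ)/def2-SVP in the gas phase, in electronic energy, above the separated molecules. For the step as a whole, it has a reaction energy of -72.6 kcal/mol at PBE0-D3(BJ)/def2-TZVP//B3LYP-D3(BJ)/def2-SVP in the gas phase, in electronic energy, between the separate, relaxed molecules of the two sides. Set against B3LYP-D3(BJ)/def2-SVP, PBE0-D3(BJ)/def2-TZVP//B3LYP-D3(BJ)/def2-SVP raises the barrier, counted from the separated molecules, by 2.8 kcal/mol; both barriers are in electronic energy in the gas phase.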